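Let us put the reaction on the board: `COC(=O)C[N:2]=[N+:4]=[N-:3].FC(F)(F)C[C:1]#[CH:9]>>COC(=O)C[n:2]1[n:4][n:3][c:1](CC(F)(F)F)[cH:9]1`. The azide `COC(=O)C[N:2]=[N+:4]=[N-:3]` has an ester group on the methylene bonded to N2. The alkyne `[CH:9]#[C:1]CC(F)(F)F` ends in a terminal carbon, C9, with a hydrogen on it. Its internal carbon, C1, holds a methylene, and that methylene holds the trifluoromethyl group. In the other member the alkyne is `[CH:9]#[C:1]CF`, and the methylene on C1 holds a single fluorine. Nothing else changes. Two bonds form in each member, N2-C9 and N3-C1, and they close a ring. Neither group stands on a reacting atom; each stands on the atom next to C1.

What should a group placed there do? The forecaster reasoned that each group would act only through the sigma framework. It expected electron withdrawal to lower the empty orbitals of the alkyne and to help the azide. The forecaster argued that inductive pull would fall off quickly with each intervening bond. It thought that a lone fluorine on the methylene would pull about as hard as the fluorines of a trifluoromethyl group placed one bond further out. The forecaster concluded that the two barriers would come out about the same, with the fluoro member very slightly lower.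

The setting, unless another is named: electronic energy, ωB97M-V/def2-TZVP//B3LYP-D3(BJ)/def2-SVP, the gas phase, with a barrier measured from the separated molecules. The blind forecast that the two barriers would come out about the same does not hold: the barrier in electronic energy above the separated molecules at ωB97M-V/def2-TZVP//B3LYP-D3(BJ)/def2-SVP in the gas phase for the trifluoromethyl member, 18.4 kcal/mol, is higher than that for the fluoro member, 17.2 kcal/mol. On the size of the gap, the blind forecast of 0.5 kcal/mol for the gap between the two barriers in electronic energy above the separated molecules at ωB97M-V/def2-TZVP//B3LYP-D3(BJ)/def2-SVP in the gas phase came out 0.7 kcal/mol too small. Set side by side, the barrier in electronic energy above the separated molecules at ωB97M-V/def2-TZVP//B3LYP-D3(BJ)/def2-SVP in the gas phase of the fluoro member lies 1.2 kcal/mol below that of the trifluoromethyl member.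

Now we turn to the two transition states. By bond order is meant the Wiberg bond order in the IAO basis, by charge the IAO charge, at B3LYP-D3(BJ)/def2-SVP. The group stands beside C1, and the bonds to ask about are N3-C1 and N2-C9. Comparing the members, the two members are about the same in the N2-C9 distance, the N3-C1 distance, the charge on N2, the charge on N3, the charge on C9 and the charge on C1, all at the transition state. Looking inside the fluoro member, N2-C9 at the transition state of the fluoro member, 2.15 Å, is shorter than N3-C1, 2.23 Å.

How far has each bond come in its own member? For the trifluoromethyl group, N2-C9 and N3-C1 are about equally far along at the transition state of the trifluoromethyl member. For the single fluorine, N2-C9 and N3-C1 are about equally far along at the transition state of the fluoro member. And where along the path do the saddle points sit? The transition state is early in both members.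

Where does the step end? The trifluoromethyl member ends at `COC(=O)Cn1cc(CC(F)(F)F)nn1`, the fluoro member at `COC(=O)Cn1cc(CF)nn1`, each with a five-membered ring. The reaction energy in electronic energy between the separate, relaxed molecules of the two sides at ωB97M-V/def2-TZVP//B3LYP-D3(BJ)/def2-SVP in the gas phase for the trifluoromethyl member, -76.8 kcal/mol, and that for the fluoro member, -76.4 kcal/mol, are about the same. Last, we go back to the barriers once more. The barrier in electronic energy above the separated molecules at B3LYP-D3(BJ)/def2-SVP in the gas phase for the fluoro member, 11.5 kcal/mol, is lower than that for the trifluoromethyl member, 12.9 kcal/mol.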